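I start with what is drawn. The reactant is `[CH2:6]=[CH:7][N:5]1NC(C)(C)[C:3]1=[CH2:1]`. It holds a four-membered ring with two neighbouring nitrogens. One of them, N5, carries a vinyl group, C7 and C6. Next to N5 in the ring sits C3, which carries an exocyclic methylene, C1, with H1 on it. The remaining ring carbon bears two methyl groups. The product is `C#CC(C)(C)N/N=C/C`, an open chain.

Now the bonds. C6-H1 forms. C1-H1 breaks. N5-C3 breaks, so the ring opens. C3-C1 goes from a double bond to a triple bond. C7-N5 rises to a double bond. C6-C7 drops to a single bond. I count the reacting atoms: H1, C1, C3, N5, C7, C6. They make a ring of six atoms at the transition state.

What would one expect from the structures alone? The forecaster reasoned that all the changes pass through one cyclic array, so the path should have no intermediate. It reasoned that opening the small ring would make the climb easier than on an open-chain substrate. The forecaster argued that the lone pair on N5 should help as H1 arrives at C6. Against that, it thought that building an alkyne and moving a hydrogen between two carbons would cost energy, and it guessed a value between these pulls. On the hydrogen transfer, the forecaster expected C1-H1 to stretch before C6-H1 had formed to any extent. It pictured the growing triple bond as what should release H1. The forecaster judged that the two opposing influences would put the transition state midway.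

Now I walk the path. Two conventions I fix at once. For the energies, barriers are counted from the minimum at the reactant end of the path; unless something else is named they are given in electronic energy, in the gas phase, at B3LYP-D3(BJ)/def2-SVP. For the bonds, the bond orders are of Wiberg's kind, in the IAO basis.

I go to the top and look at where H1 sits between its two carbons, and at the ring bond. In the calculation, 48% into the stretch of the path in which the bonds change, the electronic energy at B3LYP-D3(BJ)/def2-SVP in the gas phase stands at 56.9 kcal/mol above the minimum at the reactant end of the path; C6-H1 is 1.27 Å long (bond order 0.61), C1-H1 is 1.60 Å long (0.30), N5-C3 is 1.77 Å long (0.55). Where is the summit on this stretch? I commit: the transition state comes at 48% of the stretch of the path in which the bonds change. As to its character, the blind forecast that the transition state would be central does not hold: judged by how far the bond changes have come, the transition state is late.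

How high is it? The climb comes out as a 56.9 kcal/mol barrier in electronic energy above the minimum at the reactant end of the path at B3LYP-D3(BJ)/def2-SVP in the gas phase. A second level on the same geometry yields a 57.4 kcal/mol barrier in electronic energy above the minimum at the reactant end of the path at ωB97M-V/def2-TZVP//B3LYP-D3(BJ)/def2-SVP in the gas phase. On the height, then: the blind forecast of 28.0 kcal/mol for the barrier in electronic energy above the minimum at the reactant end of the path at B3LYP-D3(BJ)/def2-SVP in the gas phase lies 28.9 kcal/mol under the calculated value.

Which of the two bonds to H1 moves on? At the top, at the transition state, C1-H1 and C6-H1 are about equally far along. Along the stretch, C1-H1 is half changed at 42% of the stretch of the path in which the bonds change, and C6-H1 is half changed at 43% of that stretch. The blind forecast that C1-H1 would change before C6-H1 along the path stays open: the calculation does not settle it.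

Next I look at the product end. What remains of the old bonds there, and is H1 settled on C6? Near the end, 97% into the stretch of the path in which the bonds change, the electronic energy at B3LYP-D3(BJ)/def2-SVP in the gas phase stands at 37.5 kcal/mol above the minimum at the reactant end of the path; C6-H1 is 1.11 Å long (bond order 0.90), C1-H1 is 2.14 Å long (0.03), N5-C3 is 2.17 Å long (0.09).

Is there any pause on the way? Concerning the outline of the path, the blind forecast that the path would run in one stage holds: the path has a single stage.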